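`COCc1cccc([C:4]#[N+:2][S-:8])c1.Br[C:9]#[CH:7]>>COCc1cccc(-[c:4]2[n:2][s:8][c:9](Br)[cH:7]2)c1`

`CC(=O)c1cccc([C:4]#[N+:2][S-:8])c1.Br[C:9]#[CH:7]>>CC(=O)c1cccc(-[c:4]2[n:2][s:8][c:9](Br)[cH:7]2)c1`

Taken from left to right as drawn, the one reaction is a 1,3-dipolar cycloaddition of a nitrile sulfide to an alkyne and so is the other.

Same in the methoxymethyl member and the acetyl member: the left-hand side pairs an aryl nitrile sulfide, the chain C4, N2, S8, with an alkyne that carries bromine on C9 and hydrogen on C7. N2 bears the formal positive charge and S8 the formal negative one. The right-hand side is a single neutral molecule with a new five-membered ring, running C4, N2, S8, C9, C7 and back to C4.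

Two bonds are new on the right: C4-C7 forms, and S8-C9 forms. Between them they join the two molecules and close the ring. Nothing drawn breaks apart: every pair of atoms bonded on the left is still bonded on the right. C4-N2 and C7-C9 are drawn as triple bonds on the left and stand as ring bonds on the right.

The one change from member to member is the group on the benzene ring. The methoxymethyl member has a methylene attached to that ring, carrying a methoxy oxygen. The acetyl member has a carbonyl carbon attached there, carrying a methyl. Each group sits meta to the ring carbon that bears C4, with one ring carbon in between. That places it further off, on none of the atoms whose bonds change and next to none of them, on the left-hand side and the right-hand side alike.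

Lower means further towards the negative; at 1.0 kcal/mol or less apart, two reaction energies are too close to call; neither the kind of energy nor the medium changes: each number is an electronic reaction energy in the gas phase; a reaction energy is, for both members, the difference between the separate, relaxed molecules of the two sides, left-hand side subtracted from right-hand side; reactants and products keep the structures optimised at B3LYP-D3(BJ)/def2-SVP, at whichever level their energy is computed.

At B3LYP/def2-SVP the methoxymethyl member shows a reaction energy of -76.7 kcal/mol, the acetyl member one of -77.9 kcal/mol: a difference of 1.2 kcal/mol, and the acetyl member lies lower.

For the reaction energy at B3LYP-D3(BJ)/def2-SVP the calculation returns -84.3 kcal/mol for the methoxymethyl member and -85.4 kcal/mol for the acetyl member; the two differ by 1.1 kcal/mol, with the acetyl member the lower.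

The difference, the acetyl member's reaction energy less the methoxymethyl member's, is what a formal exchange would cost or give: the acetyl member's reaction forwards together with the methoxymethyl member's backwards.

The methoxymethyl member's reaction energy shifts by -7.6 kcal/mol between B3LYP/def2-SVP and B3LYP-D3(BJ)/def2-SVP; the acetyl member's shifts by -7.5 kcal/mol; that takes the difference from -1.2 kcal/mol to -1.1 kcal/mol: a change of 0.1 kcal/mol.

From 281 reactions of this class 363 pairs were formed and counted: the median shift of a reaction energy is 8.2 kcal/mol in size, the median change of a difference 0.3 kcal/mol; eight in ten differences change by 0.9 kcal/mol or less; for the 216 pairs that can be ranked at B3LYP/def2-SVP, the ranking at B3LYP-D3(BJ)/def2-SVP is the same in 176, reversed in none and too close to call in 40; this pair was itself counted.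

In the case of one more pair from this class, the difference at B3LYP/def2-SVP is kept as the estimate at B3LYP-D3(BJ)/def2-SVP, with 0.9 kcal/mol either way covering eight cases out of ten; in 176 of the 216 ranked pairs the lower member stays the same; the 0.3 kcal/mol of a difference compares with 8.2 kcal/mol for a reaction energy on its own: at least double; the counts compare one setting with the other and give no verdict on either level.

Held against that rule, this pair's difference changes by 0.1 kcal/mol, within the rule's 0.9 kcal/mol; the acetyl member stays the lower member, at B3LYP/def2-SVP and at B3LYP-D3(BJ)/def2-SVP.

How often such an estimate holds was counted on some computed cases of the class; for further cases it may hold less often.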